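We put the whole step on the board: `CO[c:6]1[cH:4][cH:3]o[cH:7]1.C/[N:1]=[CH:5]/c1ccoc1>>CO[C:6]1=[CH:4][C@H:3]2O[C@@H:7]1[C@H:5](c1ccoc1)[N:1]2C`. On the left stands a five-membered ring with one oxygen, and the methoxy group sits on C6. C6 is bonded to C7 and to C4. C7 and C3 are the two ring carbons bonded to the ring oxygen, and each of them carries a hydrogen, as does C4. In the second molecule, C5-N1 is drawn as a double bond; N1 carries a methyl group, and C5 carries a hydrogen and a second furan ring.

Two bonds must form: C7-C5 and C3-N1. C5-N1 drops to a single bond, C7-C6 and C4-C3 drop to single bonds, and C6-C4 rises to a double bond. The step drawn here, read from left to right, is a hetero-Diels-Alder reaction of a diene with a heterodienophile. At the saddle point the reacting atoms form a ring of six atoms, and this transition state is exo.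

The saddle point and the minima on both sides were optimised at B3LYP-D3(BJ)/def2-SVP in the gas phase, and every other level is a single point on those geometries. How high is the saddle point above the two molecules? How far does that number differ from level to level? And where do the two sides of the step lie relative to each other?

Unless something else is named, an energy here is an electronic energy at B3LYP-D3(BJ)/def2-SVP in the gas phase and a barrier is counted from the separated molecules. We start the column with a barrier that comes to 25.2 kcal/mol above the separated molecules, in electronic energy at B3LYP-D3(BJ)/def2-SVP in the gas phase. The next line holds a barrier that comes to 29.6 kcal/mol above the separated molecules, in electronic energy at B3LYP-D3(BJ)/def2-TZVP//B3LYP-D3(BJ)/def2-SVP in the gas phase. Then we turn to another functional and write a barrier that comes to 25.8 kcal/mol above the separated molecules, in electronic energy at ωB97X-D/def2-SVP//B3LYP-D3(BJ)/def2-SVP in the gas phase. Beneath it goes a barrier that comes to 30.0 kcal/mol above the separated molecules, in electronic energy at ωB97X-D/def2-TZVP//B3LYP-D3(BJ)/def2-SVP in the gas phase. The board also takes a barrier that comes to 27.2 kcal/mol above the separated molecules, in electronic energy at ωB97M-V/def2-TZVP//B3LYP-D3(BJ)/def2-SVP in the gas phase. The column ends with a barrier that comes to 25.5 kcal/mol above the separated molecules, in electronic energy at M06-2X/6-311+G(d,p)//B3LYP-D3(BJ)/def2-SVP in the gas phase.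

Now the two sides of the step, with the levels in the sequence we have just used. We begin with a reaction energy of -1.5 kcal/mol between the separate, relaxed molecules of the two sides, in electronic energy at B3LYP-D3(BJ)/def2-SVP in the gas phase. The next line has a reaction energy of 4.0 kcal/mol between the separate, relaxed molecules of the two sides, in electronic energy at B3LYP-D3(BJ)/def2-TZVP//B3LYP-D3(BJ)/def2-SVP in the gas phase. Below that we write a reaction energy of -8.2 kcal/mol between the separate, relaxed molecules of the two sides, in electronic energy at ωB97X-D/def2-SVP//B3LYP-D3(BJ)/def2-SVP in the gas phase. Then comes a reaction energy of -3.2 kcal/mol between the separate, relaxed molecules of the two sides, in electronic energy at ωB97X-D/def2-TZVP//B3LYP-D3(BJ)/def2-SVP in the gas phase. The board also takes a reaction energy of -6.1 kcal/mol between the separate, relaxed molecules of the two sides, in electronic energy at ωB97M-V/def2-TZVP//B3LYP-D3(BJ)/def2-SVP in the gas phase. This column ends with a reaction energy of -5.5 kcal/mol between the separate, relaxed molecules of the two sides, in electronic energy at M06-2X/6-311+G(d,p)//B3LYP-D3(BJ)/def2-SVP in the gas phase.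

What separates each barrier from the one at the level of the geometry? We go down the first column once more. From B3LYP-D3(BJ)/def2-SVP to B3LYP-D3(BJ)/def2-TZVP//B3LYP-D3(BJ)/def2-SVP the barrier, counted from the separated molecules, rises by 4.4 kcal/mol; both barriers are in electronic energy in the gas phase. Next, from B3LYP-D3(BJ)/def2-SVP to ωB97X-D/def2-SVP//B3LYP-D3(BJ)/def2-SVP the barrier, counted from the separated molecules, moves by 0.6 kcal/mol: the two values count as about the same; both barriers are in electronic energy in the gas phase. Then, from B3LYP-D3(BJ)/def2-SVP to ωB97X-D/def2-TZVP//B3LYP-D3(BJ)/def2-SVP the barrier, counted from the separated molecules, rises by 4.8 kcal/mol; both barriers are in electronic energy in the gas phase. On the line below, from B3LYP-D3(BJ)/def2-SVP to ωB97M-V/def2-TZVP//B3LYP-D3(BJ)/def2-SVP the barrier, counted from the separated molecules, rises by 2.0 kcal/mol; both barriers are in electronic energy in the gas phase. And at the foot of the column, from B3LYP-D3(BJ)/def2-SVP to M06-2X/6-311+G(d,p)//B3LYP-D3(BJ)/def2-SVP the barrier, counted from the separated molecules, moves by 0.3 kcal/mol: the two values count as about the same; both barriers are in electronic energy in the gas phase.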